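Look at the two molecules with me before anything moves. The first is `C[NH:9][CH:1]=O`: N9 carries a methyl group and a hydrogen, and it is bonded to C1, the formyl carbon, which bears a hydrogen and a doubly bonded oxygen. The second is `N/[CH:3]=[CH:4]\O`: C3 and C4 are drawn with a double bond between them, C3 holds an amino group and C4 a hydroxyl group. The product is `C[NH:9][CH:4](O)[CH:3](N)[CH:1]=O`.

Which bonds have to change? C1-C3 forms. N9-C4 forms. N9-C1 breaks. The bond C4-C3 drops to a single bond. Count the reacting atoms, C1, C3, C4 and N9, and you see the ring of four atoms at the transition state.

What would one expect from the drawings alone? The forecaster reasoned that C3 would act as a carbon nucleophile toward the formyl carbon. It reasoned that the amide nitrogen would be a poor leaving group, and that it would come loose only once tetrahedral character had built up at C1. The forecaster pictured the nitrogen leaving C1 past the saddle and then swinging over to C4, so the cleavage should run ahead of the new bond to nitrogen. The descent was therefore expected to show two distinct phases. The forecaster argued that the carbon-carbon bond would be mostly made at the saddle with nitrogen still attached, so the transition state should sit in the middle of the coordinate. The forecaster thought that the unreactive amide carbonyl, the four-membered arrangement and the absence of any catalyst or proton relay would make the barrier large.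

Now to the calculation, and two conventions come with it. For the energies, the level is B3LYP-D3(BJ)/def2-SVP in the gas phase and the energies are given in electronic energy, unless something else is named; a barrier is counted from the complex of the two partners. For the bonds, charges are IAO charges and bond orders are Wiberg bond orders in the IAO basis.

How high is the top of the path? The saddle point stands for a 51.1 kcal/mol barrier in electronic energy above the complex of the two partners at B3LYP-D3(BJ)/def2-SVP in the gas phase. A second level on the same geometry yields a 52.3 kcal/mol barrier in electronic energy above the complex of the two partners at ωB97M-V/def2-TZVP//B3LYP-D3(BJ)/def2-SVP in the gas phase. On the height, the blind forecast of 45.0 kcal/mol for the barrier in electronic energy above the complex of the two partners at B3LYP-D3(BJ)/def2-SVP in the gas phase came out 6.1 kcal/mol too low.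

Where on the path does that top lie? In the calculation, the transition state comes at 39% of the stretch of the path in which the bonds change. The blind forecast that the transition state would be central holds: judged by how far the bond changes have come, the transition state is central.

Walk on past the saddle and keep your eye on all three bonds that form or break: at 51% of the stretch of the path in which the bonds change the electronic energy at B3LYP-D3(BJ)/def2-SVP in the gas phase is 47.4 kcal/mol above the complex of the two partners, with C1-C3 at 1.62 Å (bond order 0.81), N9-C4 at 1.95 Å (0.56), N9-C1 at 1.61 Å (0.71).

What is there to look at next? Follow the nitrogen, and ask where it stands at the product end of the stretch: at 99% of that stretch the energy is 14.9 kcal/mol, with C1-C3 at 1.54 Å (bond order 0.94), N9-C4 at 1.47 Å (0.96), N9-C1 at 2.25 Å (0.16).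

Do the bonds change in a sequence? For the carbon-carbon bond and the amide bond, along the path C1-C3 changes before N9-C1. For the two bonds to nitrogen, the blind forecast that N9-C1 would change before N9-C4 along the path has the numbers leaning against it: the bond orders past the saddle put N9-C4 ahead, though not by enough on every measure for a firm call.

That leaves the course of the path as a whole. The forecast that the path would run in two stages does not hold: along the path the bonds change in one stage.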